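The step as drawn: `C(C[N:2](CC(N1[C@H](c2cc(Br)ccc2O)CC(C)=N1)=O)CCC)C.C(=C)[CH2:3][Br:7]>>C1(C)=NN([C@H](c2cc(Br)ccc2O)C1)C(=O)C[N+:2]([CH2:3]C=C)(CCC)CCC.[Br-:7]`. N2 carries two propyl groups and a methylene group, and that methylene is bonded to a carbonyl group. The carbonyl sits on a nitrogen of a five-membered ring with two adjacent nitrogens, and the ring also bears a methyl group and a phenol ring with a bromine on it. C3 is a methylene group with a vinyl group on one side and Br7 on the other. In the product, N2 has four carbon groups and a formal positive charge, and Br7 stands alone as bromide. N2-C3 forms and C3-Br7 breaks.

The change drawn is a substitution of halide by a tertiary amine.

How high is the barrier for this step? And does one saddle point give one number, or does the answer change with the kind of energy quoted and the zero chosen?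

To put a number on it, the zero is the separated molecules, in gas-phase electronic energy, save where noted. A neural network potential named OrbMol v2 produced both geometries and energies. The calculation gives the step a barrier that comes to 6.0 kcal/mol above the separated molecules, in electronic energy. The barrier comes from one initial conformer.

Next comes the kind of energy. The treatment of low modes after Grimme gives each vibration an entropy between that of a harmonic oscillator and that of a free rotor, closer to the rotor the softer the vibration, while zero-point energy and enthalpy stay harmonic. In free energy (low modes after Grimme, at 298 K and 1 atm), the barrier from the separate molecules is 16.8 kcal/mol higher than in electronic energy. The same saddle point then stands at a barrier that comes to 22.8 kcal/mol above the separate molecules, in free energy.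

From where is the barrier counted? The substrate and the allyl bromide offer two zeros for the count. With the second zero, the calculation shows a barrier that comes to 18.0 kcal/mol above the complex of both partners, in electronic energy. Counting from the two partners' complex instead of the separated molecules puts 12.0 kcal/mol on the electronic barrier. Beside it, for free energy, stands a barrier that comes to 20.0 kcal/mol above the partners' complex, in free energy. The potential aims to copy ωB97M-V in def2-TZVPD.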